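`C/[N:5]=[N+:2](\C)[N-:3]C(=O)C(F)(F)F.O=[N+]([O-])[CH:1]=[CH2:8]>>C[N:5]1[N:2](C)[N:3](C(=O)C(F)(F)F)[CH2:8][C@@H:1]1[N+](=O)[O-]`

`CC(=O)[N-:3]/[N+:2](C)=[N:5]/C.O=[N+]([O-])[CH:1]=[CH2:8]>>CC(=O)[N:3]1[N:2](C)[N:5](C)[C@@H:1]([N+](=O)[O-])[CH2:8]1`

The two reactions drawn here belong to one class: read from left to right, each is a 1,3-dipolar cycloaddition of an azimine to an alkene.

The single change between the two structures is the group on N3: the trifluoroacetyl member carries a trifluoroacetyl group there, the acetyl member an acetyl group. Both groups are joined to N3 through their carbonyl carbon. They differ at the outer carbon of the group, which holds three fluorines in the trifluoroacetyl member and three hydrogens in the acetyl member. N3 gains a bond in the reaction, and the changed group sits directly on it. The rest of the azimine is common to both members: a chain of three nitrogens, N5, N2 and N3, with one methyl group on N5 and another on the middle atom N2. As drawn, N2 bears a formal positive charge, N3 bears a formal negative charge, and N5 is double-bonded to N2. The other molecule in both reactions is nitroethene, whose C1 bears the nitro group and whose C8 is the methylene end. Two bonds form, N5-C1 and N3-C8. No bond breaks as drawn: N5-N2 drops to a single bond, and C1-C8 drops to a single bond. Each product is a saturated five-membered ring of N5, N2, N3, C8 and C1, with the two methyl groups still on N5 and N2, the acyl group still on N3 and the nitro group still on C1.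

Each structure is the one optimised at B3LYP-D3(BJ)/def2-SVP, whatever the level of its energy; gaps of 1.0 kcal/mol or less are left uncalled; both members' barriers are counted from the separated molecules; electronic energy and the gas phase apply to every barrier here. The members are compared by their exo transition states, and the endo ones are left out.

At M06-2X/def2-TZVP one finds a barrier of 7.8 kcal/mol for the trifluoroacetyl member and of 5.1 kcal/mol for the acetyl member, a gap of 2.7 kcal/mol with the acetyl member as the lower.

At ωB97M-V/def2-TZVP the calculation gives 7.5 kcal/mol for the trifluoroacetyl member and 5.1 kcal/mol for the acetyl member: the acetyl member has the lower barrier, by 2.4 kcal/mol.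

The change from M06-2X/def2-TZVP to ωB97M-V/def2-TZVP moves the trifluoroacetyl member's barrier by -0.3 kcal/mol and the acetyl member's by 0.0 kcal/mol: the gap (the acetyl member's barrier less the trifluoroacetyl member's) goes from -2.7 kcal/mol to -2.4 kcal/mol and so moves by 0.3 kcal/mol.

Taking the counted pairs of the class together, 210 pairs of 168 reactions, by size, the median move is 0.5 kcal/mol for a barrier and 0.2 kcal/mol for a gap, and eight gaps of ten move by 0.5 kcal/mol or less; of the 139 pairs whose gap is called at M06-2X/def2-TZVP, the order at ωB97M-V/def2-TZVP is the same in 128, the reverse in none and too close to call in 11; this pair is one of those counted.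

For a further pair of this class, carry the gap over from M06-2X/def2-TZVP to ωB97M-V/def2-TZVP unchanged and allow 0.5 kcal/mol, which covers eight cases of ten; a barrier by itself moves by 0.5 kcal/mol in the median, at least twice as far as a gap (0.2 kcal/mol); the 0.5 kcal/mol comes from the spread of the gaps' moves and says nothing of the error of either level.

Here the gap moves by 0.3 kcal/mol, which is within the allowance of 0.5 kcal/mol; the order of the two holds, with the acetyl member the lower at M06-2X/def2-TZVP as at ωB97M-V/def2-TZVP.

How often such an estimate holds was counted on some computed cases of the class; for further cases it may hold less often.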